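I start with the step as drawn: `CC(C)(C)O[C:3]1=[C:1](C)[N:8](C)[C:9](=[O:2])[C:4]1=O>>CC(C)(C)O[C:3](/[C:1](C)=[N:8]/C)=[C:4]=O.[C-:9]#[O+:2]`. The ring on the left has five atoms: C1, C3, C4, C9 and N8. C9 carries O2 as a carbonyl oxygen and sits between N8 and C4. N8 bears a methyl group. C4 bears the second carbonyl oxygen. C3 stands next to C4 and carries the tert-butoxy group. C3 is double-bonded to C1, and C1 bears a methyl group.

Now I read off the changes. Two bonds break: N8-C9 and C9-C4. C9 leaves with O2 as carbon monoxide. C9-O2 rises to a triple bond. N8-C1 rises to a double bond. C4-C3 rises to a double bond. C3-C1 drops to a single bond. As drawn, from left to right, this step is a loss of carbon monoxide from a pyrrole-2,3-dione to an imidoylketene.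

My questions are plain. How high is the saddle point of this step? How far does that number move on the same geometries at other levels? How far does it move in a continuum solvent? Where does the step end?

I fix the terms: the level is ωB97M-V/def2-TZVP//B3LYP-D3(BJ)/def2-SVP in the gas phase and the energies are given in electronic energy, unless something else is named; a barrier is counted from the reactant at its lowest located minimum. For this saddle point the calculation finds a barrier of 48.3 kcal/mol in electronic energy above the reactant at its lowest located minimum at ωB97M-V/def2-TZVP//B3LYP-D3(BJ)/def2-SVP in the gas phase.

I keep the geometries and swap the level. Keeping the structures of the saddle point and of the minima on both sides as B3LYP-D3(BJ)/def2-SVP gave them, the barrier in electronic energy above the reactant at its lowest located minimum in the gas phase is 52.4 kcal/mol at B3LYP-D3(BJ)/def2-SVP, 47.7 kcal/mol at M06-2X/6-311+G(d,p), 50.1 kcal/mol at M06-2X/6-31G(d), 61.1 kcal/mol at PBE0-D3(BJ)/def2-SVP and 48.3 kcal/mol at ωB97M-V/def2-TZVP.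

Now I take the shifts one at a time, against the level that supplied the geometries. In electronic energy in the gas phase, the change from B3LYP-D3(BJ)/def2-SVP to M06-2X/6-311+G(d,p)//B3LYP-D3(BJ)/def2-SVP lowers the barrier, counted from the reactant at its lowest located minimum, by 4.7 kcal/mol. Next, in electronic energy in the gas phase, the change from B3LYP-D3(BJ)/def2-SVP to M06-2X/6-31G(d)//B3LYP-D3(BJ)/def2-SVP lowers the barrier, counted from the reactant at its lowest located minimum, by 2.3 kcal/mol. I close the levels with this shift: in electronic energy in the gas phase, the change from B3LYP-D3(BJ)/def2-SVP to PBE0-D3(BJ)/def2-SVP//B3LYP-D3(BJ)/def2-SVP raises the barrier, counted from the reactant at its lowest located minimum, by 8.7 kcal/mol.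

The medium is the last thing I vary. Each solvent comes with two continuum models. I take one solvent, then the other. Going from the gas phase to a conductor-like polarizable continuum model of toluene at B3LYP-D3(BJ)/def2-SVP, in electronic energy, raises the barrier, counted from the reactant at its lowest located minimum, by 2.5 kcal/mol. Beside it, going from the gas phase to the SMD (solvation model based on density) continuum model of toluene at B3LYP-D3(BJ)/def2-SVP, in electronic energy, raises the barrier, counted from the reactant at its lowest located minimum, by 4.1 kcal/mol. Now the second solvent. Going from the gas phase to a conductor-like polarizable continuum model of acetonitrile at B3LYP-D3(BJ)/def2-SVP, in electronic energy, raises the barrier, counted from the reactant at its lowest located minimum, by 4.7 kcal/mol. Beside it, going from the gas phase to the SMD (solvation model based on density) continuum model of acetonitrile at B3LYP-D3(BJ)/def2-SVP, in electronic energy, raises the barrier, counted from the reactant at its lowest located minimum, by 6.2 kcal/mol.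

That leaves my last question, the end of the step. The step has a 44.8 kcal/mol reaction energy in electronic energy between the minima at the two ends of the path at B3LYP-D3(BJ)/def2-SVP in the gas phase. The step also has a 36.1 kcal/mol reaction energy in electronic energy between the minima at the two ends of the path at ωB97M-V/def2-TZVP//B3LYP-D3(BJ)/def2-SVP in the gas phase.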